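The question is which bonds change in `C[N:8]([O:6][CH:7](C)C)[C:1](N)=O>>C[N+:8]([O-:6])([C:1](N)=O)[CH:7](C)C`, and what margin to keep on the barrier of a further step of its class. What changes in this step is this: a carbon-nitrogen bond forms and a carbon-oxygen bond breaks; the class of this step holds steps that start from one molecule, taken from two public data sets and computed anew, that share one pattern of such changes with it. The sorting looks at the changing bonds and at which of them share an atom, at nothing beyond in the molecule; the members hold up to 10 non-hydrogen atoms.

The reactant is a urea with all its substituents on one nitrogen. As drawn, N8 carries three groups: a methyl group, the carbonyl carbon C1 and the oxygen O6. C1 also bears an unsubstituted amino group. O6 has two neighbours, N8 and C7. C7 is the central carbon of an isopropyl group: it bears two methyl groups and one hydrogen, and O6 is its fourth neighbour. The reacting atoms make up a short chain in which C7 is bonded to O6 and O6 to N8, and C7 and N8 stand two bonds apart. The reactant is a neutral molecule with no formal charges on any atom. In this step C7-O6 breaks and C7-N8 forms. The isopropyl group stands on N8 in the product, and N8 now bears four groups: isopropyl, methyl, C1 and O6, with a formal positive charge. O6 is bonded to N8 alone and has a formal negative charge, and the product is neutral overall.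

In this class one molecule passes through the saddle point; level, geometries and harmonic frequencies: B3LYP-D3(BJ)/def2-SVP; an ideal gas, 298.15 K, 1 atm; barriers count from the minimum at the reactant end of the path. Zero-point energy, thermal enthalpy and entropy all change on the way up; the first two changes, and minus the temperature times the third, make the electronic barrier a free energy of activation. In free energy the barrier of this step reads 76.3 kcal/mol, in electronic energy 78.3 kcal/mol: they differ by the correction, -2.0 kcal/mol. Four in five of 111 counted steps of the class show a correction from -2.4 kcal/mol to -0.5 kcal/mol, median -1.6 kcal/mol; this step's correction lies inside that range. With only the electronic barrier of a further step in hand: take off 1.6 kcal/mol, keep 1.1 kcal/mol as margin; at least four of five counted steps lay inside. Tried on this step: 78.3 kcal/mol with 1.6 kcal/mol taken off comes to 76.7 kcal/mol; the calculation gives 76.3 kcal/mol: 0.4 kcal/mol off, inside the margin.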